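Which bonds change in `C[C:2]1=[CH:6][CH2:3][O:9][S@:7](=O)[CH2:1]1>>C[C:2]([CH:6]=[CH2:3])=[CH2:1].O=[S:7]=[O:9]`, and how high is the barrier of this step?

As drawn, from left to right, this step is a retro-hetero-Diels-Alder loss of sulfur dioxide from a sultine to a diene.

Two bonds have to break, C1-S7 and C3-O9. The sultine is a six-membered ring of C1, C2, C6, C3, O9 and S7. C1 and C3 are methylene carbons, C1 attached to S7 and C3 to O9. C2 bears the methyl group and carries the ring's double bond to C6, which bears one hydrogen. S7 is a stereocentre with a doubly bonded oxygen outside the ring. Across the step, C1-C2 and C6-C3 each rise to a double bond, C2-C6 drops to a single bond, and O9-S7 rises to a double bond. C1 and C3 end as the methylene termini of the diene, and S7 bears two doubly bonded oxygens in sulfur dioxide.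

The two barriers told here count from the reactant at its lowest located minimum; in this class one molecule passes through the saddle point; all at B3LYP-D3(BJ)/def2-SVP in the gas phase, the geometries and harmonic frequencies too. The zero-point energy is the vibrational energy left at absolute zero; the saddle point's share less the starting point's is added to the electronic barrier. This step has an electronic barrier of 19.4 kcal/mol; with zero-point energy it stands at 17.6 kcal/mol: a correction of -1.8 kcal/mol. 324 of this class's steps give a median correction of -1.7 kcal/mol; their middle four fifths span -1.9 kcal/mol to -1.5 kcal/mol; the step told here lies inside that range. A margin of 0.2 kcal/mol around the electronic barrier less 1.7 kcal/mol took in at least four in five of these steps: keep it for a further step. Tried on this step: 19.4 kcal/mol with 1.7 kcal/mol taken off comes to 17.7 kcal/mol; the calculation gives 17.6 kcal/mol: 0.1 kcal/mol off, inside the margin.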